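Here is the molecule: `O=C1[CH2:2][N:4]([C:6](=[O:5])[C@H:1]2CN(C[CH2:3]2)c2cc(C(F)(F)F)c(cc2)Cl)[CH2:7]N1C`. I start at the chlorine on the benzene ring, with a trifluoromethyl group on the neighbouring carbon. That ring hangs on the nitrogen of a pyrrolidine. I walk round the pyrrolidine to C1, its branched carbon. C1 is bonded to C6, and C6 carries O5. C6 is also bonded to N4. N4 sits in another five-membered ring, between C2 and C7. C2 leads to a lactam carbonyl. C7 leads to the lactam nitrogen, which carries a methyl group. So I take C6-N4 as the moving part. No bond forms or breaks: this is a turn around the bond from carbon to nitrogen in a tertiary amide. I follow this one bond from here on. Behind energies and geometries stands OrbMol v2, which is a neural network potential.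

The forecaster saw N4 held in a five-membered ring, with C2 beside the lactam carbonyl and C7 bonded to the lactam nitrogen. Both neighbours pulled mildly on electrons, which made N4 a poorer donor and weakened the partial double bond, so the forecaster shaved the barrier below that of an ordinary tertiary amide. The ring pinned back its substituents and kept crowding modest, and the branched C1 was thought to upset the planar form a little, which lowered the barrier further. The planar forms only swapped C2 and C7 across the acyl group, so the forecaster took the energy gap to be small. In the final form the carbonyls sat on the same side and their dipoles pushed against each other, partly offset by contacts between the acidic C2 hydrogens and O5, which left that form slightly higher. At the top of the barrier, with resonance lost and N4 pyramidalised, the forecaster had the axis stretch.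

Now I turn to the calculation. The measure is gas-phase electronic energy, from the first minimum. I find a climb of 15.1 kcal/mol to the saddle point. The path started from one starting conformer. The guess for the barrier, 14.5 kcal/mol, came out 0.6 kcal/mol too low. The second minimum sits 3.5 kcal/mol above the first. On the end minus the start the forecaster gave 0.7 kcal/mol, which is 2.8 kcal/mol too low. The path then gives 11.6 kcal/mol for the reverse step.

Where do the groups on N4 go? In the starting form C7 stands on the side of O5, and in the final form C2 does. The dihedral angle O5-C6-N4-C7 reads 59° at the top of the barrier, against about 0° in the starting form and about 175° in the final form. At the top of the barrier both groups on N4 lean toward O5, one on each face of the carbonyl plane.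

What does the axis do? In the starting form C6-N4 is 1.35 Å, at the top of the barrier 1.44 Å, in the final form 1.36 Å. The forecast of 1.44 Å for the axis at the transition state met the computed value. The total of the bond angles around N4 is 360° in the starting form, about 330° at the top of the barrier and 360° in the final form. Just one of the two paths over the top was followed.

I look at the acyl side last. In the starting form C6-O5 is 1.22 Å, at the top of the barrier 1.20 Å, in the final form 1.22 Å. C6-C1 goes from 1.51 Å in the starting form to 1.51 Å at the top of the barrier and to 1.53 Å in the final form. The group joined through C6-C1 turns as well. At the top of the barrier the torsion N4-C6-C1-C3 comes to 170°; it is about -130° in the starting form and about 95° in the final form. The potential imitates ωB97M-V with def2-TZVPD.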